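How far have the two new bonds of this ring come by the time the system reaches its transition state? The step as drawn is `CC[C:2]#[N+:8][S-:7].CN(c1ccccc1)[C:6]#[N:1]>>CC[c:2]1[n:8][s:7][c:6](N(C)c2ccccc2)[n:1]1`. As drawn, from left to right, this step is a 1,3-dipolar cycloaddition of a nitrile sulfide to a cyano group. Here partner A is `CC[C:2]#[N+:8][S-:7]`, which bears C2, S7 and N8, and partner B is `CN([C:6]#[N:1])c1ccccc1`, which bears N1 and C6.

Two bonds form, C2-N1 and S7-C6, and the product is a five-membered ring. C2 carries an ethyl group. C6 carries a nitrogen that bears a methyl and a phenyl group. C2-N8 and N1-C6 are both drawn as triple bonds in the partners.

Which distances mark the saddle point? The optimised structure has lengths of 2.08 Å for C2-N1 and 2.74 Å for S7-C6 at the transition state. The ring in the product has C2-N1 measuring 1.37 Å at the product end of the path and S7-C6 measuring 1.77 Å. How much bonding stands behind those distances? By bond order is meant the Wiberg bond order in the IAO basis, by charge the IAO charge, at B3LYP-D3(BJ)/def2-SVP. The calculation finds a C2-N1 bond order of 0.27 at the transition state and an S7-C6 bond order of 0.22. How much of the way is that? C2-N1 has made 22% of its change in bond order, while S7-C6 has made 20% of its change in bond order. Does one of the two stand out? In the calculation, C2-N1 and S7-C6 are about equally far along at the transition state. What remains of the two triple bonds? The same structure has a C2-N8 bond order of 2.26 at the transition state and an N1-C6 bond order of 2.45. Where between the two ends does the saddle point lie? The transition state is early, and the path runs in one stage.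

Which partner gives up electrons on the way there? Partner A has given up 0.06 e of charge at the transition state, and partner B has taken up 0.06 e of charge at the transition state. What do the frontier orbitals offer on that direction? The gap from the HOMO of partner A to the LUMO of partner B at B3LYP-D3(BJ)/def2-SVP, 5.1 eV, is smaller than the gap from the HOMO of partner B to the LUMO of partner A at B3LYP-D3(BJ)/def2-SVP, 6.0 eV.

Now the energies. Unless something else is named, an energy here is an electronic energy at ωB97M-V/def2-TZVP on geometries from B3LYP-D3(BJ)/def2-SVP in the gas phase and a barrier is counted from the complex of the two partners. What does it cost to bend each partner into shape? The electronic distortion energy of partner A at B3LYP-D3(BJ)/def2-SVP in the gas phase, 14.2 kcal/mol, is larger than that of partner B, 7.5 kcal/mol. Set beside this is an electronic interaction energy of -20.2 kcal/mol between the two distorted partners at the transition state at B3LYP-D3(BJ)/def2-SVP in the gas phase. How high is the climb from the complex? The calculation gives a barrier of 15.7 kcal/mol at ωB97M-V/def2-TZVP//B3LYP-D3(BJ)/def2-SVP in the gas phase, in electronic energy, above the complex of the two partners. Where does the step end? Next comes a -51.6 kcal/mol reaction energy at ωB97M-V/def2-TZVP//B3LYP-D3(BJ)/def2-SVP in the gas phase, in electronic energy, between the minima at the two ends of the path.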